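`[CH2:1]=[CH:5][CH:7]=[CH2:4].c1cncc(C[CH:9]=[O:3])c1`

What does the group on C1 of the diene do to the barrier of its cycloaddition to an aldehyde, and which other quantity changes along with that barrier?

The aldehyde is the same in all seven members: its carbonyl carbon C9 is double-bonded to O3 and carries a methylene group that joins it to a pyridine ring. On the diene, C4 is an unsubstituted methylene end in every member, and C1 is the other end, which bears the group that varies. C5 stands next to C1 and C7 stands next to C4, each carrying one hydrogen. The hydrogen member is drawn as `[CH2:1]=[CH:5][CH:7]=[CH2:4].c1cncc(C[CH:9]=[O:3])c1>>c1cncc(C[C@H:9]2[CH2:1][CH:5]=[CH:7][CH2:4][O:3]2)c1`. Two bonds form, C1-C9 and C4-O3, and they close a six-membered ring that holds O3. C9-O3 drops to a single bond, C5-C7 rises to a double bond, and C1-C5 and C7-C4 drop to single bonds. At the transition state of each member the reacting atoms form a ring of six atoms.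

The members differ in the group on C1 alone, and that group stands directly on a carbon that forms a new bond. Three members carry a halogen there: fluoro, chloro and bromo. Two carry a group bound through carbon, the methyl member and the trifluoromethyl member. The nitro member, with the diene `[CH2:4]=[CH:7]/[CH:5]=[CH:1]/[N+](=O)[O-]`, binds its group through a positively charged nitrogen, and the hydrogen member carries a second hydrogen on C1.

The forecaster reasoned that C1 would act as a nucleophile toward the carbonyl carbon C9. It reasoned that a group feeding electron density to C1 should ease the reaction and that a group pulling density away should hinder it. The forecaster expected the methyl group, a plain donor, to give the lowest barrier. The forecaster expected fluorine to sit close to methyl and below the hydrogen member. Bromine and chlorine were expected to donate less well than fluorine and to stand a little above the hydrogen member, with bromine just below chlorine. The trifluoromethyl group should raise the barrier clearly by depleting C1. The nitro group should pull hardest on C1 and give the highest barrier of the set.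

The setting, unless another is named: electronic energy, ωB97M-V/def2-TZVP//B3LYP-D3(BJ)/def2-SVP, the gas phase, with a barrier measured from the separated molecules. The members are compared by their exo transition states, and the endo ones are left out. The blind forecast that the barriers would rise in the order the methyl member, the fluoro member, the hydrogen member, the bromo member, the chloro member, the trifluoromethyl member and the nitro member does not hold: in rising order of the barrier in electronic energy above the separated molecules at ωB97M-V/def2-TZVP//B3LYP-D3(BJ)/def2-SVP in the gas phase: the nitro member, 21.3 kcal/mol; the bromo member, 23.7 kcal/mol, and the chloro member, 24.0 kcal/mol, and the trifluoromethyl member, 24.3 kcal/mol, and the hydrogen member, 24.5 kcal/mol, and the fluoro member, 24.7 kcal/mol, about the same; the methyl member, 25.8 kcal/mol. The seven members span a range of 4.5 kcal/mol between the lowest and the highest value of the barrier in electronic energy above the separated molecules at ωB97M-V/def2-TZVP//B3LYP-D3(BJ)/def2-SVP in the gas phase in the series.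

The reaction energy is the first quantity to compare. The hydrogen member comes with a reaction energy of -28.8 kcal/mol in electronic energy between the separate, relaxed molecules of the two sides at ωB97M-V/def2-TZVP//B3LYP-D3(BJ)/def2-SVP in the gas phase for the hydrogen member. The calculation gives a reaction energy of -28.9 kcal/mol in electronic energy between the separate, relaxed molecules of the two sides at ωB97M-V/def2-TZVP//B3LYP-D3(BJ)/def2-SVP in the gas phase for the nitro member. With bromine on C1 there is a reaction energy of -31.2 kcal/mol in electronic energy between the separate, relaxed molecules of the two sides at ωB97M-V/def2-TZVP//B3LYP-D3(BJ)/def2-SVP in the gas phase for the bromo member. The methyl group on C1 goes with a reaction energy of -27.5 kcal/mol in electronic energy between the separate, relaxed molecules of the two sides at ωB97M-V/def2-TZVP//B3LYP-D3(BJ)/def2-SVP in the gas phase for the methyl member. Across the series the barrier in electronic energy above the separated molecules at ωB97M-V/def2-TZVP//B3LYP-D3(BJ)/def2-SVP in the gas phase shows no usable straight-line relation with the reaction energy in electronic energy between the separate, relaxed molecules of the two sides at ωB97M-V/def2-TZVP//B3LYP-D3(BJ)/def2-SVP in the gas phase.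

The charge on the substituted carbon comes next, and the charges are IAO charges and the bond orders are of Wiberg's kind, in the IAO basis, at B3LYP-D3(BJ)/def2-SVP. The three halogen members carry 0.14 e on C1 at the transition state of the fluoro member, -0.16 e on C1 at the transition state of the chloro member and -0.22 e on C1 at the transition state of the bromo member. The two groups bound through carbon give -0.14 e on C1 at the transition state of the methyl member and -0.23 e on C1 at the transition state of the trifluoromethyl member. The calculation finds -0.29 e on C1 at the transition state of the hydrogen member and -0.13 e on C1 at the transition state of the nitro member. Does the charge on C1 at the transition state go along with the barrier?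

Among the seven members, in five of the nine pairs that differ in both, the lower barrier in electronic energy above the separated molecules at ωB97M-V/def2-TZVP//B3LYP-D3(BJ)/def2-SVP in the gas phase goes with the more positive charge on C1 at the transition state, in the other four with the more negative: the two do not go one way together; in two further pairs the barrier differs though that charge does not.

Now the two new bonds. C1-C9 has made 48% of its change in bond order at the transition state of the hydrogen member, and C4-O3 has made 36% of its change in bond order. C1-C9 has made 47% of its change in bond order at the transition state of the methyl member, and C4-O3 has made 39% of its change in bond order. C1-C9 has made 41% of its change in bond order at the transition state of the nitro member, and C4-O3 has made 42% of its change in bond order. At the transition state of the nitro member, C4-O3 and C1-C9 are about equally far along. The transition state is central in all seven members.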